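`CC(C)(C)O[C:9](/[CH:3]=[N:7]/C)=[N+:2]=[N-:1]>>CC(C)(C)O[c:9]1[cH:3][n:7](C)[n:1][n:2]1`

`C/[N:7]=[CH:3]/[CH:9]=[N+:2]=[N-:1]>>C[n:7]1[cH:3][cH:9][n:2][n:1]1`

One class holds both reactions shown: taken from left to right as drawn, either one is a ring closure of an alpha-diazoimine to a 1,2,3-triazole.

Both reactions share one labelled chain: N7, which bears a methyl group, is doubly bonded to C3, C3 is joined to C9, and C9 carries the diazo unit, with N2 as its inner nitrogen and N1 as its terminal nitrogen. On the left-hand side of the tert-butoxy member and of the hydrogen member stands this open-chain alpha-diazoimine, with a positive formal charge on N2 and a negative one on N1. On the right-hand side stands a triazole, a five-membered ring of three nitrogen atoms and two carbon atoms. The new bond is N7-N1, which closes the ring. No connection between labelled atoms is gone. With the ring written in alternating bonds, N7-C3 and C9-N2 drop to single bonds and C3-C9 gains double-bond character. The formal charges on N2 and N1 are gone. The one changed group stands on C9: a tert-butoxy group, bound through its oxygen, in the tert-butoxy member, and a hydrogen atom in the hydrogen member. On the left-hand side C9 lies between C3 and N2, and on the right-hand side it is the ring atom between them. C9 is an end of C3-C9, and it lies two bonds from each end of N7-N1.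

Right-hand side less left-hand side, taken between the reactant and the product, each at its lowest located minimum: that is either member's reaction energy; neither the kind of energy nor the level changes: each number is an electronic reaction energy at B3LYP-D3(BJ)/def2-SVP; lower means further towards the negative; at 1.0 kcal/mol or less apart, two reaction energies are too close to call; the structures of reactants and products were optimised once, in the gas phase, and both media use them. The reaction energies in the gas phase are -30.2 kcal/mol (the tert-butoxy member) and -22.2 kcal/mol (the hydrogen member); the two differ by 8.0 kcal/mol, with the tert-butoxy member the lower. The tert-butoxy member has a reaction energy of -31.5 kcal/mol in a conductor-like polarizable continuum model of toluene, the hydrogen member one of -24.5 kcal/mol: a difference of 7.0 kcal/mol, and the tert-butoxy member lies lower. The difference, the hydrogen member's reaction energy less the tert-butoxy member's, is what a formal exchange would cost or give: the hydrogen member's reaction forwards together with the tert-butoxy member's backwards. Between the gas phase and the conductor-like model of toluene the shifts in reaction energy are -1.3 kcal/mol for the tert-butoxy member, -2.3 kcal/mol for the hydrogen member; with its sign, the difference is +8.0 kcal/mol before and +7.0 kcal/mol after the change, 1.0 kcal/mol apart. The count for this class covers 31 pairs built from 31 reactions: the median sizes are 2.3 kcal/mol for the shift of a reaction energy and 0.5 kcal/mol for the change of a difference; in eight pairs out of ten the change stays at 0.8 kcal/mol or less; 23 pairs can be ranked in the gas phase, and in the conductor-like model of toluene the ranking is unchanged in 23, reversed in none and lost, as too close, in none; this pair was itself counted. On a further pair from this class, carry the difference in the gas phase over unchanged; eight times out of ten the difference in the conductor-like model of toluene lies within 0.8 kcal/mol of that; of the 23 ranked pairs the ranking survives in 23; for a single reaction energy the median shift is 2.3 kcal/mol, two times the difference's 0.5 kcal/mol or more; agreement between the two settings is counted; the accuracy of the continuum model is a separate matter. In this pair the difference changes by 1.0 kcal/mol, outside the rule's 0.8 kcal/mol; the ranking is the same both times: the tert-butoxy member lies lower in the gas phase and in the conductor-like model of toluene.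

How often such an estimate holds was counted on some computed cases of the class; for further cases it may hold less often.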